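Which bonds have to be made and which have to be broken in `CC(C)(C)[C:2]#[N+:3][S-:6].FC(F)(F)[C:8]#[CH:7]>>CC(C)(C)[c:2]1[n:3][s:6][cH:7][c:8]1C(F)(F)F`? Two have to be made, C2-C8 and S6-C7, and none has to be broken outright. The step drawn here, read from left to right, is a 1,3-dipolar cycloaddition of a nitrile sulfide to an alkyne.

Take the left side one molecule at a time. What is `CC(C)(C)[C:2]#[N+:3][S-:6]`? It is the nitrile sulfide, a chain of three atoms: C2, N3 and S6. C2 is joined to N3 by a triple bond, N3 carries the formal positive charge, and S6, at the other end of the chain, carries the formal negative charge. What sits on C2? A tert-butyl group, attached through its quaternary carbon. N3 and S6 bear no substituent at all.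

And `[CH:7]#[C:8]C(F)(F)F`? That is the alkyne, with its triple bond between C8 and C7. C7 is the terminal carbon and bears one hydrogen. C8 bears the trifluoromethyl group. The two ends of this alkyne differ, so you have to keep track of which end meets which end of the nitrile sulfide. Here the carbon end, C2, is joined to C8, the carbon with the trifluoromethyl group. The sulfur end, S6, is joined to C7, the carbon with the hydrogen.

Now walk round the product, `CC(C)(C)[c:2]1[n:3][s:6][cH:7][c:8]1C(F)(F)F`. Start at C2, go on to N3, then S6, then C7, then C8, and you are back at C2: that makes a five-membered ring. Where have the groups ended up? C2 still bears the tert-butyl group, C8 still bears the trifluoromethyl group, and C7 still bears its hydrogen, so the two large groups stand on neighbouring ring atoms, joined by the new C2-C8 bond. The formal charges of the left side are gone from the drawing on the right.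

What becomes of the two triple bonds? C2-N3 is a triple bond on the left and a ring bond on the right, and C8-C7 is the same. Both stay in place on the way to the ring, and each gives up bond order.

A bond's progress is the share made of its change in Wiberg bond order from end to end of the path; the energies, electronic, in the gas phase, at B3LYP-D3(BJ)/def2-SVP, count from the complex of the two partners. The barrier comes to 12.6 kcal/mol, the reaction energy to -75.1 kcal/mol. At the saddle point C2-C8 measures 2.52 Å (bond order 0.18) and S6-C7 measures 2.56 Å (bond order 0.29). On the mean the two forming bonds have come 19% of their way at the saddle point; the 205 steps of its class computed alike show a median of 18%, eight of ten between 16% and 20%: this step lies at the upper edge of that span, within a point of its end. These steps split at their median reaction energy, -75.4 kcal/mol: the more downhill half has its saddle points at a median of 17%, the other half at 19%: in this class the bonds have come less far at the saddle points of the more downhill steps; this step is of the less downhill half. Three classes computed alike, in the order of their median reaction energies, each with that median and with the median of how far the bonds have come at its saddle points: this step's class, 205 steps: -75.4 kcal/mol, 18%; a hetero-Diels-Alder reaction of a diene with a heterodienophile, 614 steps: -15.4 kcal/mol, 43%; an electrocyclic ring opening of a cyclobutene, 210 steps: -9.5 kcal/mol, 45%. Eight of ten or more of the steps of this step's class keep within 2 points of its median; allow for as much on a next step of the class; less far the more downhill that next step is.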